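`C[C:1]1(C)[C:2](=O)[O:9][C@:4]1(C)O`

The bonds to be made and broken, all among C1, C2, C4 and O9, stand in the reaction `C[C:1]1(C)[C:2](=O)[O:9][C@:4]1(C)O>>C[C:1](C)=[C:4](C)O.O=[C:2]=[O:9]`. A carbon-carbon bond breaks, a carbon-oxygen bond breaks, a carbon-carbon single bond becomes a double bond and a carbon-oxygen single bond becomes a double bond: this pattern the step shares with the other members of its class, steps that start from one molecule, all from two public data sets, all recomputed alike. For the class it counts which bonds change and which of them share an atom, nothing else in the molecule; no member has more than 9 non-hydrogen atoms. The reactant `C[C:1]1(C)[C:2](=O)[O:9][C@:4]1(C)O` is a beta-lactone: a saturated four-membered ring of three carbons and one oxygen, closed by an ester linkage. C2 is the carbonyl carbon of the ring; it carries the exocyclic oxygen by a double bond and is singly bonded to the ring oxygen O9 and to C1. C1 is a quaternary carbon with two methyl groups. C4 bears a methyl group and a hydroxy group, is bonded to O9 and C1, and is the one stereocentre of the molecule. C1-C2 and C4-O9 are the two bonds that break, and they share no atom. C2-O9 and C4-C1 each rise to a double bond. At the saddle point the reacting atoms form a ring of four atoms. The products are the enol `C[C:1](C)=[C:4](C)O`, with its new C4-C1 double bond, and carbon dioxide `O=[C:2]=[O:9]`, in which C2 now bears two double bonds to oxygen; C4 is no longer a stereocentre. Barriers from the minimum at the reactant end of the path, in electronic energy, in the gas phase, on geometries optimised at B3LYP-D3(BJ)/def2-SVP. +4.7 kcal/mol: by so much this step's barrier moves from B3LYP-D3(BJ)/def2-SVP, 25.7 kcal/mol, to ωB97M-V/def2-TZVP, 30.4 kcal/mol. For that change the class's median is +3.8 kcal/mol over 99 steps computed alike; eight of ten lie between +1.7 kcal/mol and +5.4 kcal/mol; this step lies inside that span. The barrier at ωB97M-V/def2-TZVP of a next step computed alike is estimated by its barrier at B3LYP-D3(BJ)/def2-SVP with the class's median added, give or take 2.1 kcal/mol: eight of ten or more of the counted steps lay inside. If nothing is added, this step's barrier at B3LYP-D3(BJ)/def2-SVP is 4.7 kcal/mol off the one at ωB97M-V/def2-TZVP; the class's median added gives a sum of 29.5 kcal/mol, 0.9 kcal/mol away: within the allowance. This step is itself among the 99 steps counted.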